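What exactly is "the barrier" of this step, when a saddle point can be quoted with several different numbers?

Let us begin with the structures: `COc1ccc([C:4](=[CH2:9])[CH2:5][S@:1](C)=[O:3])cc1>>COc1ccc([C:4]([CH2:9][O:3][S:1]C)=[CH2:5])cc1`. On the left, C4 carries the aromatic ring with its methoxy group and is doubly bonded to the methylene end C9. Next to it stands the methylene carbon C5, which holds S1, and S1 carries a methyl group and the oxygen O3. On the right, O3 is bonded to both S1 and C9, and C5 has become the methylene end. So C9-O3 forms and C5-S1 breaks in the same step. In the drawing, C4-C5 rises to a double bond, C9-C4 drops to a single bond, and S1-O3 drops to a single bond. The five atoms S1, O3, C9, C4 and C5 form the ring of the transition state. The step drawn here, read from left to right, is a [2,3]-sigmatropic rearrangement of an allylic sulfoxide or selenoxide (the Mislow-Evans type).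

Three things are open. From which starting point is the climb to the saddle point counted, and how high is it? What happens to the number when the same geometries go to other methods? And what does a change of medium do to it?

An energy needs a convention: unless something else is named, an energy here is an electronic energy at ωB97M-V/def2-TZVP on geometries from B3LYP-D3(BJ)/def2-SVP in the gas phase and a barrier is counted from the reactant at its lowest located minimum. The calculation assigns this step a barrier of 25.5 kcal/mol above the reactant at its lowest located minimum, in electronic energy at ωB97M-V/def2-TZVP//B3LYP-D3(BJ)/def2-SVP in the gas phase.

The starting point deserves a word of its own. The path has a minimum at its reactant end, and from that point the count comes to a barrier of 25.5 kcal/mol above the minimum at the reactant end of the path, in electronic energy at ωB97M-V/def2-TZVP//B3LYP-D3(BJ)/def2-SVP in the gas phase.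

Next comes the method behind the energy. Keeping the structures of the saddle point and of the minima on both sides as B3LYP-D3(BJ)/def2-SVP gave them, the barrier in electronic energy above the reactant at its lowest located minimum in the gas phase is 12.6 kcal/mol at B3LYP-D3(BJ)/def2-SVP, 14.9 kcal/mol at B3LYP/6-31G(d), 20.0 kcal/mol at M06-2X/6-311+G(d,p), 19.5 kcal/mol at M06-2X/6-31G(d) and 25.5 kcal/mol at ωB97M-V/def2-TZVP. Three of these entries can each be set beside the number from the method of the geometries. In that comparison, set against B3LYP-D3(BJ)/def2-SVP, B3LYP/6-31G(d)//B3LYP-D3(BJ)/def2-SVP raises the barrier, counted from the reactant at its lowest located minimum, by 2.3 kcal/mol; both barriers are in electronic energy in the gas phase. Likewise, set against B3LYP-D3(BJ)/def2-SVP, M06-2X/6-31G(d)//B3LYP-D3(BJ)/def2-SVP raises the barrier, counted from the reactant at its lowest located minimum, by 6.9 kcal/mol; both barriers are in electronic energy in the gas phase. Also, set against B3LYP-D3(BJ)/def2-SVP, M06-2X/6-311+G(d,p)//B3LYP-D3(BJ)/def2-SVP raises the barrier, counted from the reactant at its lowest located minimum, by 7.4 kcal/mol; both barriers are in electronic energy in the gas phase.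

The last thing to vary is the medium around the molecule, with two continuum models for each of two solvents. Going from the gas phase to a conductor-like polarizable continuum model of acetonitrile at B3LYP-D3(BJ)/def2-SVP, in electronic energy, raises the barrier, counted from the reactant at its lowest located minimum, by 3.5 kcal/mol. In the same solvent, going from the gas phase to the SMD (solvation model based on density) continuum model of acetonitrile at B3LYP-D3(BJ)/def2-SVP, in electronic energy, raises the barrier, counted from the reactant at its lowest located minimum, by 2.7 kcal/mol. Next comes the second solvent: going from the gas phase to a conductor-like polarizable continuum model of toluene at B3LYP-D3(BJ)/def2-SVP, in electronic energy, raises the barrier, counted from the reactant at its lowest located minimum, by 1.9 kcal/mol. Finally, going from the gas phase to the SMD (solvation model based on density) continuum model of toluene at B3LYP-D3(BJ)/def2-SVP, in electronic energy, raises the barrier, counted from the reactant at its lowest located minimum, by 1.1 kcal/mol.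

Last, where does the step lead? The step shows a reaction energy of 0.5 kcal/mol between the minima at the two ends of the path, in electronic energy at ωB97M-V/def2-TZVP//B3LYP-D3(BJ)/def2-SVP in the gas phase. It also shows a reaction energy of -10.8 kcal/mol between the minima at the two ends of the path, in electronic energy at B3LYP-D3(BJ)/def2-SVP in the gas phase.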